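Which bonds change, and between which named atoms, in the step `CCC[C:1]1=[CH:9][CH2:5][CH:8]=[C:2](C)[CH2:6]1>>CCC[c:1]1[cH:9][cH:5][cH:8][c:2](C)[cH:6]1.[H][H]`?

As drawn, from left to right, this step is a loss of dihydrogen from a cyclohexa-1,4-diene to an arene.

H5-H6 has to form, and H5-C5 and C6-H6 have to break. The reactant is a six-membered carbon ring, drawn in the order C1, C9, C5, C8, C2, C6, and its two double bonds are C9-C1 and C2-C8. C5 and C6 are the two ring methylene carbons, and they stand opposite each other, three bonds apart along either side of the ring. C5 carries H5 and a second hydrogen and is bonded to C9 and C8, each of which carries one hydrogen. C6 carries H6 and a second hydrogen and is bonded to C1, which bears the propyl group, and to C2, which bears the methyl group. H5 and H6 start on different carbons and end bonded to each other in dihydrogen. In the arene, C5 and C6 each carry one hydrogen and all six ring bonds are drawn aromatic: C5-C9, C5-C8, C1-C6 and C6-C2, drawn single in the reactant, gain double-bond character, while C9-C1 and C2-C8 are no longer drawn double.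

All barriers rest on electronic energies from B3LYP-D3(BJ)/def2-SVP; barriers are heights above the reactant at its lowest located minimum; nothing was optimised in a solvent model: the gas-phase geometries are kept, and the energy in such a model is computed on them as they are. For this step the calculation gives a barrier of 46.5 kcal/mol in the gas phase and of 46.1 kcal/mol in a conductor-like polarizable continuum model of acetonitrile: the change of medium shifts the barrier by -0.4 kcal/mol. Taking the 117 counted steps of the class together, the same change of medium shifts the barrier by -0.3 kcal/mol in the median, and by -0.5 kcal/mol to -0.1 kcal/mol in eight of ten; this step belongs to those counted and lies within that span. Turning to a further step of this class, to get the barrier in the conductor-like model of acetonitrile, take 0.3 kcal/mol off the one in the gas phase, plus or minus 0.2 kcal/mol, the span's greatest distance from the median; what the margin covers is the shift's spread among the counted steps, not a model's error; the margin of this class is larger than half of its median shift (0.2 kcal/mol against 0.3 kcal/mol): in eight of ten counted steps the barrier shifts the same way, by -0.5 kcal/mol at one end and -0.1 kcal/mol at the other. This step's barrier by the rule is 46.5 kcal/mol less 0.3 kcal/mol, which is 46.2 kcal/mol, and the calculation in the conductor-like model of acetonitrile has 46.1 kcal/mol, a distance of 0.1 kcal/mol, inside the margin; with nothing taken off the gap would be 0.4 kcal/mol.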